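`CS[C:2]([O:5][CH2:1][C:6](C(F)F)=[CH2:4])=[S:9]`

S9-C4 has to be made and O5-C1 has to be broken in `CS[C:2]([O:5][CH2:1][C:6](C(F)F)=[CH2:4])=[S:9]>>CS[C:2](=[O:5])[S:9][CH2:4][C:6](C(F)F)=[CH2:1]`. The step drawn here, read from left to right, is a [3,3] rearrangement of an O-allylic thiono compound to the S-allylic thiolo compound, drawn as one step. Notes to self on the left side: C2 is a thiocarbonyl carbon, double-bonded to S9 and single-bonded to O5 and to the sulfur of a methylthio group. O5 carries C1, a methylene carbon attached to C6. C6 is an alkene carbon; it bears a difluoromethyl group and is double-bonded to C4, a methylene end. On the right side, C2 is a carbonyl carbon, double-bonded to O5, with its two single bonds going to S9 and to the methylthio sulfur. S9 carries C4, now a methylene carbon attached to C6, and C1 is the methylene end of the new alkene. At the oxygen and sulfur end, C2-O5 rises to a double bond and S9-C2 drops to a single bond. At the carbon end, C6-C4 drops to a single bond and C1-C6 rises to a double bond. At the saddle point the reacting atoms form a ring of six atoms, in a boat shape. All barriers rest on electronic energies from B3LYP-D3(BJ)/def2-SVP; each barrier stands above the reactant at its lowest located minimum; the geometries are those optimised in the gas phase, and a solvent model enters by single-point energies on them. For this step a barrier of 24.6 kcal/mol in the gas phase stands beside one of 24.1 kcal/mol in a conductor-like polarizable continuum model of toluene: a change of -0.5 kcal/mol. Across the 367 steps counted in this class, eight of ten shifts lie from -1.3 kcal/mol to -0.3 kcal/mol, around a median of -0.9 kcal/mol; this step, itself counted, lies within that span. Where a further step of this class comes in, take 0.9 kcal/mol off the value in the gas phase, and the result estimates that step's barrier in the conductor-like model of toluene, plus or minus 0.6 kcal/mol (so far does the span reach from its median); that margin is on the change of medium alone; with 0.6 kcal/mol of margin on 0.9 kcal/mol, eight cases of ten share the sign of the shift, while its size runs from -1.3 kcal/mol to -0.3 kcal/mol. For the step at hand, 24.6 kcal/mol less 0.9 kcal/mol gives 23.7 kcal/mol, while the conductor-like model of toluene gives 24.1 kcal/mol, so that 0.4 kcal/mol lies between the two, inside the margin; had nothing been taken off, 0.5 kcal/mol would lie between the two.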